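Bonds to make and break, by label, in `CC(N)(N)[CH3:8].N[CH:3]=[O:2]>>CC(N)(N)[CH2:8][CH:3](N)[OH:2]`: C3-C8 and O2-H8 to make, C8-H8 to break, and C3-O2 to take from double to single. A carbon-carbon bond forms, a hydrogen-oxygen bond forms, a carbon-hydrogen bond breaks and a carbon-oxygen double bond becomes a single bond: this step and the other members of its class, steps that start from two molecules, taken from a public data set and computed anew, share this pattern of bonds. The sorting looks at the changing bonds and at which of them share an atom, at nothing beyond in the molecules; the members hold up to 10 non-hydrogen atoms. One partner is a propane skeleton whose central carbon carries two amino groups; its two end carbons are methyl groups, and C8 is one of them, with H8 among its three hydrogens. The other partner is formamide: C3 carries a hydrogen and an amino group and is double-bonded to O2, which has no other neighbour. The two amino groups of the propane skeleton sit on the carbon next to C8, whereas the amino group of formamide sits directly on C3. H8 passes from C8 to O2, and C8 binds to C3. At the saddle point the reacting atoms C3, O2, H8 and C8 form a ring of four atoms. In the product C8 is a methylene linking the diamino carbon to C3, and C3 bears four single bonds: to C8, to its hydrogen, to its amino group and to O2, now a hydroxyl oxygen holding the former H8. In this class two molecules meet at the saddle point; level, geometries and harmonic frequencies: B3LYP-D3(BJ)/def2-SVP, gas phase; both barriers count from the separated molecules. To the electronic barrier is added the change in zero-point energy, the energy that a molecule's vibrations keep even at absolute zero. This step has an electronic barrier of 70.1 kcal/mol; with zero-point energy it stands at 69.0 kcal/mol: a correction of -1.1 kcal/mol. Over 86 counted steps of the class: a median correction of -2.0 kcal/mol, -2.9 kcal/mol to -1.0 kcal/mol for four in five; this step's correction lies inside that range. With 2.0 kcal/mol taken off, the electronic barrier met the barrier with zero-point energy within 1.0 kcal/mol in at least four of five counted steps; the same serves for a further step of the class. For this step the median correction gives 68.1 kcal/mol, the computed barrier 69.0 kcal/mol: a gap of 0.9 kcal/mol, inside the margin.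

How often such an estimate holds was counted on some computed cases of the class; for further cases it may hold less often.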